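Student: Which bonds have to be made and broken in `c1ccc(/[CH:4]=[CH:6]/[CH:9]=[CH:1]/COC[CH:8]=[CH2:2])nc1>>c1ccc([C@@H:4]2[CH2:2][C@H:8]3COC[C@@H:1]3[CH:9]=[CH:6]2)nc1`, and what barrier does the step carry?

Tutor: C1-C8 forms, and C4-C2 forms.

The step drawn here, read from left to right, is an intramolecular Diels-Alder reaction.

C1-C9 drops to a single bond. C6-C4 drops to a single bond. C8-C2 drops to a single bond. Between these atoms, C9-C6 rises to a double bond. No bond of the reactant is broken outright; three carbon-carbon double bonds each give up one of their two bonds instead.

Now read the reactant along its chain. It is one open molecule, and both reacting parts belong to it. A pyridine ring, joined through the carbon next to its nitrogen, stands on C4. From C4 the chain runs through the diene, C4, C6, C9 and C1, with double bonds at C4-C6 and C9-C1 and a single bond at C6-C9. Each of these four carbons carries one hydrogen. Beyond C1 comes the tether: a methylene group, the ether oxygen, and a second methylene group. That tether ends at C8, which carries one hydrogen and is double-bonded to C2, a terminal methylene end.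

The product has two rings that the reactant lacks. One is a six-membered carbocycle, with its one double bond at C9-C6. The other is a five-membered ring holding the ether oxygen, and it shares the C1-C8 bond with the carbocycle. C4 now bears the pyridine ring and one hydrogen, C2 is a ring methylene group, and C1 and C8 each bear one hydrogen and one tether methylene group.

Both barriers are electronic energies in the gas phase, counted from the reactant at its lowest located minimum, on geometries from B3LYP-D3(BJ)/def2-SVP. 22.9 kcal/mol at B3LYP-D3(BJ)/def2-SVP, 26.3 kcal/mol at ωB97M-V/def2-TZVP: this step's barrier moves by +3.4 kcal/mol between the two. For that change the class's median is +5.0 kcal/mol over 329 steps computed alike; eight of ten lie between +4.1 kcal/mol and +6.1 kcal/mol; this step lies under the lower end of that span. The barrier at B3LYP-D3(BJ)/def2-SVP with the class's median added came within 1.1 kcal/mol of the barrier at ωB97M-V/def2-TZVP in eight of ten or more of these steps: allow for as much on a next step of the class. On this step itself 22.9 kcal/mol with the median added gives 27.9 kcal/mol, 1.6 kcal/mol from the 26.3 kcal/mol at ωB97M-V/def2-TZVP: outside that allowance.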